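The bonds to be made and broken stand in the drawn reaction `CC(C)[CH:5]([O:6][C:4](C)=O)[NH2:3]>>C[C:4](=O)[NH2:3].CC(C)[CH:5]=[O:6]`: C4-N3 forms, O6-C4 breaks and C5-N3 breaks. In this step a carbon-nitrogen bond forms, a carbon-nitrogen bond breaks, a carbon-oxygen bond breaks and a carbon-oxygen single bond becomes a double bond; the steps of its class, steps that start from one molecule, taken from two public data sets and computed anew, all share this pattern of bonds between the same elements. The sorting looks at the changing bonds and at which of them share an atom, at nothing beyond in the molecule; the members hold up to 10 non-hydrogen atoms. The reactant `C[C:4](=O)[O:6][CH:5]([NH2:3])C(C)C` is one open-chain molecule, an acetate ester built round C5. C5 bears one hydrogen, an isopropyl group, the amino nitrogen N3 and the ester oxygen O6. O6 links C5 to the acyl carbon C4, which carries a methyl group and a carbonyl oxygen. N3 is a primary amino nitrogen with two hydrogens, and all atoms of the molecule are formally neutral. The chain N3, C5, O6, C4 holds every reacting atom, with N3 and C4 at its two ends and unbonded as drawn. At the saddle point the reacting atoms form a ring of four atoms. One molecule gives two. The new C4-N3 bond gives C4 a nitrogen in place of O6, and the product `CC(N)=O` is acetamide. C5-O6 rises to a double bond, and C5 is now the aldehyde carbon of `CC(C)C=O`, isobutyraldehyde. Gas phase, electronic energies, barriers from the minimum at the reactant end of the path; the geometries come from B3LYP-D3(BJ)/def2-SVP. 47.7 kcal/mol at B3LYP/def2-SVP, 46.2 kcal/mol at B3LYP-D3(BJ)/def2-SVP: this step's barrier moves by -1.5 kcal/mol between the two. The class's own record, 128 steps computed alike: a median move of -0.9 kcal/mol, eight of ten from -2.0 kcal/mol to -0.4 kcal/mol: this step lies inside that span. A median move of -0.9 kcal/mol against an allowance of 1.1 kcal/mol: on a next step of this class computed alike the median settles little; the barrier at B3LYP/def2-SVP with the median added came within that allowance of the barrier at B3LYP-D3(BJ)/def2-SVP in eight of ten or more of these steps. If nothing is added, this step's barrier at B3LYP/def2-SVP is 1.5 kcal/mol off the one at B3LYP-D3(BJ)/def2-SVP; the sum with the median, 46.8 kcal/mol, is 0.6 kcal/mol off, within the allowance. The 128 steps counted include this step.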